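`N#Cc1ccc([N:9]=[N+:8]=[N-:6])cc1.N#C/[CH:5]=[CH:3]\C#N`

Start with a ring of five atoms, N9, N8, N6, C3 and C5, and keep your eye on it in this reaction: `N#Cc1ccc([N:9]=[N+:8]=[N-:6])cc1.N#C/[CH:5]=[CH:3]\C#N>>N#Cc1ccc([N:9]2[N:8]=[N:6][C@H:3](C#N)[C@@H:5]2C#N)cc1`. As drawn, from left to right, this step is a 1,3-dipolar cycloaddition of an azide to an alkene. N9 carries the benzene ring with its cyano group para to the azide, and C3 and C5 each carry one cyano group. Which bonds must change? Two bonds form, N9-C5 and N6-C3, and they close the ring. C5-C3 drops to a single bond, and so does N9-N8.

Now, what do you want to know about this step? How high is the climb to its saddle point? From which starting point do you count that climb? How far does the number move when you change the method, and when you surround the molecules with a continuum?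

You need a convention before any number, and here it is: the level is ωB97M-V/def2-TZVP//B3LYP-D3(BJ)/def2-SVP in the gas phase, the energies are given in electronic energy and a barrier is counted from the separated molecules, unless something else is named. With that settled, the calculation gives a 19.8 kcal/mol barrier above the separated molecules, in electronic energy at ωB97M-V/def2-TZVP//B3LYP-D3(BJ)/def2-SVP in the gas phase.

Where else can the count start? The two molecules can meet in a complex, and that minimum is a starting point of its own. The same saddle point then carries a 24.8 kcal/mol barrier above the complex of the two partners, in electronic energy at ωB97M-V/def2-TZVP//B3LYP-D3(BJ)/def2-SVP in the gas phase. How far apart do the two zeros stand at the level of the geometries? Counted from the complex of the two partners the barrier in electronic energy at B3LYP-D3(BJ)/def2-SVP in the gas phase is 7.0 kcal/mol higher than counted from the separated molecules. The depth of the complex is no sharp number here: in a double-zeta basis close partners borrow each other's basis functions, and that lowers both the complex and the transition state by a few kcal/mol against the separated molecules.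

Now hold the geometries still and change only the method. Across the five methods, the barrier in electronic energy above the separated molecules in the gas phase, always with the saddle point and the minima on both sides as optimised at B3LYP-D3(BJ)/def2-SVP, comes to 15.1 kcal/mol at B3LYP-D3(BJ)/def2-SVP, 18.8 kcal/mol at B3LYP-D3(BJ)/def2-TZVP, 17.4 kcal/mol at M06-2X/6-31G(d), 14.2 kcal/mol at PBE0-D3(BJ)/def2-SVP and 19.8 kcal/mol at ωB97M-V/def2-TZVP. What happens if you keep the functional and enlarge the basis? Set against B3LYP-D3(BJ)/def2-SVP, B3LYP-D3(BJ)/def2-TZVP//B3LYP-D3(BJ)/def2-SVP raises the barrier, counted from the separated molecules, by 3.7 kcal/mol; both barriers are in electronic energy in the gas phase. And if you change both functional and basis? Set against B3LYP-D3(BJ)/def2-SVP, M06-2X/6-31G(d)//B3LYP-D3(BJ)/def2-SVP raises the barrier, counted from the separated molecules, by 2.3 kcal/mol; both barriers are in electronic energy in the gas phase. And if you change the functional alone? Set against B3LYP-D3(BJ)/def2-SVP, PBE0-D3(BJ)/def2-SVP//B3LYP-D3(BJ)/def2-SVP moves the barrier, counted from the separated molecules, by 0.9 kcal/mol: the two values count as about the same; both barriers are in electronic energy in the gas phase.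

Last comes the medium, and you take the two solvents one at a time. Which change does the first solvent bring? The barrier, counted from the separated molecules, moves by 0.0 kcal/mol on the way from the gas phase into a conductor-like polarizable continuum model of toluene, at B3LYP-D3(BJ)/def2-SVP, in electronic energy: the two values count as about the same, and the barrier, counted from the separated molecules, moves by 0.2 kcal/mol on the way from the gas phase into the SMD (solvation model based on density) continuum model of toluene, at B3LYP-D3(BJ)/def2-SVP, in electronic energy: the two values count as about the same. And the second? The barrier, counted from the separated molecules, moves by 0.2 kcal/mol on the way from the gas phase into a conductor-like polarizable continuum model of acetonitrile, at B3LYP-D3(BJ)/def2-SVP, in electronic energy: the two values count as about the same, and the barrier, counted from the separated molecules, falls by 1.1 kcal/mol on the way from the gas phase into the SMD (solvation model based on density) continuum model of acetonitrile, at B3LYP-D3(BJ)/def2-SVP, in electronic energy.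

Where does the step lead, then? The path shows a reaction energy of -14.4 kcal/mol between the minima at the two ends of the path, in electronic energy at ωB97M-V/def2-TZVP//B3LYP-D3(BJ)/def2-SVP in the gas phase. The path also shows a reaction energy of -7.4 kcal/mol between the minima at the two ends of the path, in electronic energy at B3LYP-D3(BJ)/def2-SVP in the gas phase.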